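As drawn, a methoxy group sits on the carbon of a carbon-nitrogen double bond in one reactant, and a methyl group sits on the chain carbon next to the hydroxyl-bearing carbon in the other: `[H]/[N:1]=[CH:5]/OC.C[CH2:9][CH2:7][OH:6]>>[O:6]=[CH2:7].CO[CH:5]([NH2:1])[CH2:9]C`. A class means here the same pattern of bonds that form, break or change their order, between the same elements; its members are steps of two public data sets, computed anew.

The nitrogen-containing reactant is methyl formimidate. N1 carries one hydrogen and is doubly bonded to C5, and C5 carries one hydrogen and the methoxy oxygen. The other reactant is propanol, an unbranched alcohol. O6 bears H6 and is bonded to C7; C7 is a methylene carbon bonded to C9; C9 is a methylene carbon that bears the terminal methyl group. Both reactants and both products are drawn neutral, with no formal charge on any atom.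

Two bonds form: C9-C5, which joins the chain to the carbon of the methoxy-bearing reactant, and H6-N1, which places the hydroxyl hydrogen on nitrogen. Two bonds break: C7-C9, which severs the chain between its two methylene carbons, and O6-H6, which removes that hydrogen from oxygen. C7-O6 rises to a double bond, and C5-N1 drops to a single bond. At the saddle point the reacting atoms N1, C5, C9, C7, O6 and H6 form a ring of six atoms. The methoxy group on C5 and the methyl group on C9 stand on none of the bonds that change.

One product is formaldehyde, with C7 and O6 joined by the new double bond. The other is an amine, in which C5 now bears the methoxy group, one hydrogen, an amino group through N1 and an ethyl group through C9.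

Both barriers are electronic energies in the gas phase, counted from the separated molecules, on geometries from B3LYP-D3(BJ)/def2-SVP. +0.4 kcal/mol: by so much this step's barrier moves from M06-2X/def2-TZVP, 71.1 kcal/mol, to ωB97M-V/def2-TZVP, 71.5 kcal/mol. Over 130 steps of the class, computed alike, that change has a median of +0.6 kcal/mol; its middle eight tenths run from -0.6 kcal/mol to +1.4 kcal/mol: this step lies inside that span. A next step of this class computed alike: its barrier at M06-2X/def2-TZVP plus the class's median, give or take 1.2 kcal/mol, is what to expect at ωB97M-V/def2-TZVP: it held in eight of ten or more of these steps. On this step itself 71.1 kcal/mol with the median added gives 71.7 kcal/mol, 0.2 kcal/mol from the 71.5 kcal/mol at ωB97M-V/def2-TZVP: within that allowance; without the median added the miss is 0.4 kcal/mol; this step is itself among the 130 steps counted.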